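The bonds to be broken and made carry their labels in the reaction as drawn: `C[Si](C)(C)[C:9]1=[CH:2][CH2:3][N:5]=[N:8][CH2:1]1>>C[Si](C)(C)[C:9]([CH:2]=[CH2:3])=[CH2:1].[N:5]#[N:8]`. The step drawn here, read from left to right, is a retro-Diels-Alder loss of dinitrogen from a 3,6-dihydropyridazine to a diene.

The reactant `C[Si](C)(C)[C:9]1=[CH:2][CH2:3][N:5]=[N:8][CH2:1]1` is a six-membered ring of C9, C2, C3, N5, N8 and C1, with a carbon-carbon double bond between C9 and C2 and a nitrogen-nitrogen double bond between N5 and N8. C3-N5 and C1-N8 are the two bonds that break. Each joins a ring nitrogen to a carbon bearing two hydrogens. The step joins no pair of atoms that stand apart in the ring. C3-C2 and C9-C1, single in the ring, rise to double bonds in the diene `[CH2:3]=[CH:2][C:9](=[CH2:1])[Si](C)(C)C`, and C2-C9 drops to a single bond. N8-N5, double in the ring, becomes the triple bond of dinitrogen, `N#N`. The trimethylsilyl group stands on C9, a ring carbon that carries no hydrogen and is bonded to both C1 and C2. C2 carries one hydrogen. In the diene, C1 and C3 are the two methylene ends, and C9 and C2 are the inner carbons.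

All barriers rest on electronic energies from B3LYP-D3(BJ)/def2-SVP; every barrier is taken from the reactant at its lowest located minimum; no structure was relaxed in a solvent model: each such model acts on the gas-phase geometries as they are. The barrier of this step is 10.5 kcal/mol in the gas phase, 11.7 kcal/mol in a conductor-like polarizable continuum model of toluene: the change of medium shifts the barrier by +1.2 kcal/mol. In the class as counted, 345 steps, the median shift of the barrier is +1.0 kcal/mol; eight of ten lie between +0.5 kcal/mol and +1.2 kcal/mol; this step, itself counted, lies at the upper edge of that span. For a further step that belongs to this class, add 1.0 kcal/mol to its barrier in the gas phase to estimate the one in the conductor-like model of toluene, plus or minus 0.5 kcal/mol, the span's greatest distance from the median; that margin is on the change of medium alone. This step's barrier by the rule is 10.5 kcal/mol plus 1.0 kcal/mol, which is 11.5 kcal/mol; the barrier computed in the conductor-like model of toluene is 11.7 kcal/mol; the two lie 0.2 kcal/mol apart, inside the margin; without the 1.0 kcal/mol of the rule the gap is 1.2 kcal/mol.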